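Look at the step as drawn: `c1coc(/[CH:9]=[CH:4]/[CH2:5][O:7][C:2]#[N:1])c1>>c1coc([C@H:9]([N:1]=[C:2]=[O:7])[CH:4]=[CH2:5])c1`. What sits at the reacting atoms? C9 carries a hydrogen and the furan ring, joined through the ring carbon next to the ring oxygen. C9 is doubly bonded to C4, and C4 carries a hydrogen of its own. C5 is a methylene carbon between C4 and O7. O7 links C5 to C2, and C2 is the carbon of a cyano group, triply bonded to N1. The double bond between C9 and C4 is drawn trans, with the furan ring on C9 and C5 on C4 on opposite sides.

As drawn, from left to right, this step is a [3,3]-sigmatropic rearrangement of an allylic cyanate or thiocyanate to an isocyanate or isothiocyanate.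

Which atoms does that touch here? Six of them, in a chain: N1, C2, O7, C5, C4 and C9. The two ends of the chain are N1 and C9, and these are the atoms that meet: N1-C9 forms. In the middle of the chain, O7-C5 breaks. What happens to the bonds in between? C2-O7 rises to a double bond, C5-C4 rises to a double bond, C4-C9 drops to a single bond, and N1-C2, a triple bond as drawn, drops to a double bond. At the saddle point the reacting atoms form a ring of six atoms. And the furan ring? It has no bond on the list of changes, and it remains on C9. What is new in the product? C9 now bears N1 of an isocyanate group beside its hydrogen and the furan ring, and its fourth bond goes to C4 of a vinyl group that ends in the methylene C5. C9 is a stereocentre, drawn with one defined configuration.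

Both barriers are electronic energies in the gas phase, counted from the reactant at its lowest located minimum, on geometries from B3LYP-D3(BJ)/def2-SVP. Between M06-2X/def2-TZVP and ωB97M-V/def2-TZVP this step's barrier moves by -2.5 kcal/mol: from 20.2 kcal/mol to 17.7 kcal/mol. In its class, 165 steps computed alike, the same change comes to -2.2 kcal/mol in the median and to between -2.8 kcal/mol and -1.1 kcal/mol in eight of ten: this step lies inside that span. In eight of ten or more of these steps the class's median, added to the barrier at M06-2X/def2-TZVP, gave the barrier at ωB97M-V/def2-TZVP to within 1.1 kcal/mol: on a next step of the class computed alike allow for that much. This step's own sum, 18.0 kcal/mol, misses its barrier at ωB97M-V/def2-TZVP by 0.3 kcal/mol: within the allowance.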